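Let us begin with what the forecaster could see, and what not. It saw the structures and was told which bonds change, and it saw no energy, no distance and no charge from the calculation. You get the same view now: `C[B:7](C)[CH2:3]/[CH:1]=[CH:9]/Cl>>C[B:7](C)[C@H:9](Cl)[CH:1]=[CH2:3]`. The step drawn here, read from left to right, is a 1,3-borotropic shift of an allylboron compound. Read the drawing with me. On the left, B7 carries two methyl groups and is bound to C3. C3 is joined to C1, and C1 is double-bonded to C9, which bears the chlorine. On the right, B7 sits on C9, which keeps its chlorine, and the double bond lies between C1 and C3. So B7-C9 forms and B7-C3 breaks.

What would you reason from those drawings alone? The forecaster pictured the vacant orbital on boron leaning over the allyl unit. It reasoned that the shift should start from a low intrinsic barrier. The forecaster judged the chlorine on C9 to be the decisive feature. It reasoned that the chlorine should draw electron density from the carbon that boron must attack, and that this would weaken the incipient bond. The product was expected to be less stabilized than the reactant, with a plain vinyl group in place of the chlorovinyl group. The forecaster therefore expected the step to run uphill, and it concluded that the saddle point should be late. Both changing bonds were expected to be stretched well beyond a normal boron-carbon single bond, with the forming bond somewhat shorter than the breaking one. The barrier should combine the low intrinsic value with a penalty from the chlorine and from the uphill run.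

Now to the calculation. It locates the saddle point, a structure with a single imaginary frequency of 269i cm-1. How far has the breaking bond stretched? The optimised reactant has a B7-C3 distance of 1.59 Å at the reactant end of the path, against a B7-C3 distance of 1.87 Å at the transition state. The forecast of 2.20 Å for B7-C3 is 0.33 Å longer than the calculated value.

And the forming bond? The optimised product has a B7-C9 distance of 1.59 Å at the product end of the path, against a B7-C9 distance of 1.78 Å at the transition state. The forecast of 2.10 Å for B7-C9 is 0.32 Å longer than the calculated value.

How high is the climb? What follows is electronic energy at ωB97M-V/def2-TZVP on geometries from B3LYP-D3(BJ)/def2-SVP in the gas phase wherever nothing else is named, with each barrier counted from the minimum at the reactant end of the path. Keeping the structures of the saddle point and of the minima on both sides as B3LYP-D3(BJ)/def2-SVP gave them, the barrier in electronic energy above the minimum at the reactant end of the path in the gas phase is 16.3 kcal/mol at B3LYP-D3(BJ)/def2-SVP, 18.3 kcal/mol at B3LYP-D3(BJ)/def2-TZVP, 15.5 kcal/mol at ωB97X-D/6-311+G(d,p), 14.1 kcal/mol at ωB97X-D/def2-SVP and 14.0 kcal/mol at ωB97M-V/def2-TZVP. The blind forecast of 18.0 kcal/mol for the barrier in electronic energy above the minimum at the reactant end of the path at ωB97M-V/def2-TZVP//B3LYP-D3(BJ)/def2-SVP in the gas phase lies 4.0 kcal/mol over the calculated value.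

What remains is the look of the saddle point, and for that you need a scale. Bond orders are Wiberg bond orders in the IAO basis and charges are IAO charges, at B3LYP-D3(BJ)/def2-SVP. Start with the two bonds to boron: the saddle point carries B7-C9 with a bond order of 0.62 at the transition state and B7-C3 with a bond order of 0.54. Along the carbon chain, the same structure has C3-C1 with a bond order of 1.32 and C1-C9 with a bond order of 1.21. Where does boron's charge stand? On B7 the calculation has a charge of 0.36 e on B7 at the reactant end of the path, next to a charge of 0.19 e on B7 at the transition state. Now put the bond orders on the path. B7-C9 has covered 64% of the way to its product bond order, and B7-C3 has covered 44% of the way to its product bond order. The two forming and breaking bonds have made 54% of their change in bond order on average, and the structure has a synchronicity of 0.81 at the transition state. Along the path the bonds change in one stage. So where on the path does the saddle point stand? The blind forecast that the transition state would be late does not hold: the saddle point is central.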